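How high is the barrier when this rhodium hydride turns its alkene into an alkyl? Here is the step: `[RhH:3]<-1(<-[CH:1]([C@@]2(C)[C@H](C(=C)CO)[C@H]3OC([C@H]([C@@H]3[C@H](C2)O)C)=O)=[CH2:4]1)(<-[C-]#[O+])(<-[C-]#[O+])<-[P](c1ccccc1)(C)C>>[Rh:3](<-[P](c1ccccc1)(C)C)(<-[C-]#[O+])([C@@H:1]([CH3:4])[C@@]1(C[C@H](O)[C@@H]2[C@@H]([C@H]1C(=C)CO)OC([C@H]2C)=O)C)<-[C-]#[O+]`

Arrows in the drawing mark atoms through which ligands lend electrons to the metal, and arrows from neighbouring carbons stand together for one side-on hold. In the starting complex Rh3 bears dimethylphenylphosphine and two carbon monoxide ligands. The alkene is terminal, with C4 as its end carbon, and C1 sits on a ring carbon that also bears a methyl group. That ring is a carbon ring fused to a lactone, and the next ring carbon carries a second alkene with a hydroxymethyl group, away from the metal. The step is an insertion of an alkene into a rhodium-hydrogen bond that gives the branched alkyl. In the drawing C4-H3 forms while Rh3-H3 and Rh3-C4 break. Note to self: C1 stays on Rh3 in both forms. The alkene starts turned across the bond from Rh3 to H3 and must line up on the way. Worth writing down where the numbers come from. Both geometries and energies rest on OrbMol v2 (a neural network potential).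

A forecaster saw the drawing, the kind of step and a note on the starting form, and no number. It pictured a crowded five-coordinate hydride relaxing to a roughly square-planar alkyl, probably with a weak contact from a nearby carbon-hydrogen bond filling the vacant site. The alkene, it reasoned, had to turn first, at some energetic cost as its large substituent passed the ligands, and then the hydride would migrate to C4 while C1 stayed on the metal. The carbon monoxides, as strong acceptors, seemed to leave the hydride mobile and the metal electron-poor, which favoured a low barrier, and the small phosphine added little hindrance. The main penalty it saw was the quaternary ring carbon beside C1, which crowded the forming secondary alkyl and pushed its estimate well above the figure for a simple alkene. On the energy balance, it weighed the gained carbon-hydrogen bond against the lost alkene contact and rhodium-hydrogen bond, added some relief from leaving five-coordination, and settled on a step slightly downhill. For the saddle point it imagined a tight four-centred arrangement, with the rhodium-hydrogen bond only modestly stretched and the hydrogen still well short of a full bond to C4.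

Now the calculation. OrbMol v2 was fitted to ωB97M-V/def2-TZVPD; a small network trained at this level on like steps corrected its electronic energies. Forms with the ligands rearranged were not computed. Gas-phase electronic energy is meant, measured from the starting minimum. The step takes a climb of 16.5 kcal/mol to the saddle point. The barrier comes from one starting conformer. On the barrier the forecaster offered 14.0 kcal/mol, which is 2.5 kcal/mol too low. The electronic energies hold no zero-point energy, and a hydrogen moves in this step. Counted from the start, the final form is 4.0 kcal/mol lower. That leaves a return barrier of 20.5 kcal/mol. The guess for the end minus the start, -2.0 kcal/mol, lay 2.0 kcal/mol too high.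

Now the geometry, bond by bond, starting with the hydrogen's old partner. Rh3-H3 moves from 1.56 Å in the starting form to 1.62 Å at the top of the barrier. The guess for Rh3-H3 in the transition structure, 1.63 Å, ended up 0.01 Å too long. Next, the bond being made. C4-H3 is 1.62 Å at the top of the barrier and 1.09 Å in the final form. For C4-H3 at the transition state the forecast was 1.72 Å, 0.10 Å too long. Then the alkene carbons on the metal. Rh3-C4 is 2.21 Å at the top of the barrier, and Rh3-C1 is 2.12 Å at the top of the barrier. C1-C4 goes from 1.40 Å through 1.44 Å at the top of the barrier to 1.53 Å. Last, the corners of the four-atom ring. The angle C1-Rh3-H3 measures 76° at the top of the barrier, and the angle Rh3-H3-C4 is 86° at the top of the barrier.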